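The forecaster had before it only the drawn structures, the list of bonds that change, and the method to be used; it had no geometry of the saddle point and no energy. The reaction is `CC[NH:8][CH2:2][CH2:7]O.[NH:3]=[CH2:1]>>CC[N:8]=[CH2:2].O[CH2:7][CH2:1][NH2:3]`. On the reactant side stand the amino alcohol `CC[NH:8][CH2:2][CH2:7]O` and the small imine `[CH2:1]=[NH:3]`; on the product side stand `[CH2:2]=[N:8]CC` and `[NH2:3][CH2:1][CH2:7]O`. Read off the drawings, C7-C1 forms and N3-H8 forms, while C7-C2 breaks and H8-N8 breaks. C2-N8 rises to a double bond, and C1-N3 drops to a single bond. The six reacting atoms C1, N3, H8, N8, C2 and C7 make up a ring at the transition state.

From these structures the forecaster reasoned that the cost would be dominated by cleaving a saturated carbon-carbon bond with no conjugative help. It reasoned that the lone pair on N8 should give the only real assistance. The forecaster judged that cyclic transfers of this bond-cleaving kind would share a typical barrier, and it expected this one to sit among them. The forecaster thought that a hydrogen should move easily between two nitrogens, so that N3-H8 would be roughly in the middle of its transfer. It expected the heavy-atom bond C7-C1 to form later and to be still long. Because bond making and bond breaking seemed balanced and the two sides are of the same type, the forecaster expected a nearly flat energy balance and a transition state of central character.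

The geometry comes before the energies. The saddle point shows lengths of 2.24 Å for C7-C1 and 1.46 Å for N3-H8 and 2.47 Å for C7-C2 and 1.14 Å for H8-N8 at the transition state. A word on definitions is needed for what comes next: bond orders are Wiberg bond orders in the IAO basis and charges are IAO charges, at B3LYP-D3(BJ)/def2-SVP on the data set's geometries. Within the ring the calculation gives a C7-C1 bond order of 0.41 at the transition state and an N3-H8 bond order of 0.31. For the two bonds that break, the bond order of C7-C2 at the transition state, 0.29, is smaller than that of H8-N8, 0.59. The two carbon-nitrogen bonds of the ring carry a C2-N8 bond order of 1.56 at the transition state and a C1-N3 bond order of 1.55. Expressed as shares of the change, C7-C2 stands at 71% of its change in bond order, and C7-C1 stands at 42% of its change in bond order. On the hydrogen side, H8-N8 stands at 36% of its change in bond order, and N3-H8 stands at 33% of its change in bond order. By this measure C7-C1 is ahead of N3-H8, so the forecaster's guess that C7-C1 would form later does not hold. Over the whole ring, on average the four forming and breaking bonds stand at 45% of their change in bond order. For the migrating carbon the calculation gives a charge of -0.22 e on C7, and for the accepting nitrogen a charge of -0.51 e on N3.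

For the energies a convention has to be fixed: energies are given in electronic energy at B3LYP-D3/TZVP in the gas phase, unless something else is named, and a barrier is counted from the separate reactants, each as the data set optimised it on its own. The saddle point and the energies, at B3LYP-D3/TZVP, come from the RGD1 data set, which assigned the saddle point to this reaction with a trained classifier and reports no path followed from it at a DFT level; ours, on the data set's geometries, are the bond orders and charges, at B3LYP-D3(BJ)/def2-SVP. What is shown, then, is one stationary structure and its height. The calculation gives a 65.8 kcal/mol barrier in electronic energy at B3LYP-D3/TZVP in the gas phase (above the separate reactants, each as the data set optimised it on its own). Between the two sides it gives a reaction energy in electronic energy at B3LYP-D3/TZVP in the gas phase (between the molecules of the two sides, each as the data set optimised it on its own) that comes to -2.9 kcal/mol. For the way back it gives a reverse barrier of 68.7 kcal/mol in electronic energy at B3LYP-D3/TZVP in the gas phase (above the separate products, each as the data set optimised it on its own).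

The items of the forecast can now be taken one by one. On the new carbon-carbon contact: the blind forecast of 2.20 Å for C7-C1 at the transition state was 0.04 Å too short, which counts as a hit. On the hydrogen and its new nitrogen: the forecast of 1.30 Å for N3-H8 was 0.16 Å too short. On the character of the saddle point: the blind forecast that the transition state would be central holds: the saddle point is central. On the height: the blind forecast of 45.0 kcal/mol for the barrier in electronic energy at B3LYP-D3/TZVP in the gas phase (above the separate reactants, each as the data set optimised it on its own) was 20.8 kcal/mol too low. A second calculation, at the more reliable ωB97M-V/def2-TZVP//B3LYP-D3(BJ)/def2-SVP and with each molecule at its lowest located minimum, gives this step a forward barrier of 77.8 kcal/mol.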